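The molecule at this fork, `C[C:9]1(C)[C:3](=O)[O:8][C@@H:7]1c1ccccc1F`, is a lactone with a ring of four atoms. C3 carries the carbonyl oxygen and is bonded to the ring oxygen O8. O8 is also bonded to C7, which bears one hydrogen and an aryl ring with a fluorine in the ortho position. C9 stands between C7 and C3 and carries two methyl groups. Each ring atom therefore has its own surroundings: a carbonyl oxygen on C3, no further group on O8, an aryl group and a hydrogen on C7, two methyl groups on C9.

Two opposite pairs of ring bonds can break. The loss of carbon dioxide is written `C[C:9]1(C)[C:3](=O)[O:8][C@@H:7]1c1ccccc1F>>C[C:9](C)=[CH:7]c1ccccc1F.O=[C:3]=[O:8]`. In this step C9-C3 breaks and C7-O8 breaks, while C9-C7 rises to a double bond and O8-C3 rises to a double bond. The fragments are carbon dioxide and the alkene `CC(C)=Cc1ccccc1F`. The loss of a ketene is written `C[C:9]1(C)[C:3](=O)[O:8][C@H:7]1c1ccccc1F>>C[C:9](C)=[C:3]=O.Fc1ccccc1[CH:7]=[O:8]`, with the lactone drawn as the mirror image of the one above, though either enantiomer can take either path. Here C9-C7 breaks and O8-C3 breaks, while C9-C3 rises to a double bond and C7-O8 rises to a double bond. The fragments are the ketene `CC(C)=C=O` and the aldehyde `O=Cc1ccccc1F`. Each ring bond that breaks on one path thus gains double-bond character on the other.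

The forecaster reasoned that carbon dioxide and a conjugated alkene would be much more stable fragments than a ketene and an aldehyde. The forecaster reasoned that the transition states would inherit that difference. The forecaster expected that positive charge would build at the benzylic C7 on the carbon dioxide path, and that the aryl ring would stabilise it. The forecaster argued that charge at C3 or C9 on the ketene path would be less well accommodated. The forecaster expected that the loss of carbon dioxide path would have the lower barrier. The forecaster also guessed a figure for the gap between the two barriers.

Unless something else is named, an energy here is an electronic energy at ωB97M-V/def2-TZVP on geometries from B3LYP-D3(BJ)/def2-SVP in the gas phase, and a barrier is counted from the reactant at its lowest located minimum. The blind forecast that the loss of carbon dioxide path would have the lower barrier holds: the barrier in electronic energy above the reactant at its lowest located minimum at ωB97M-V/def2-TZVP//B3LYP-D3(BJ)/def2-SVP in the gas phase on the loss of a ketene path, 61.3 kcal/mol, is higher than that on the loss of carbon dioxide path, 45.5 kcal/mol. On the size of the separation, the blind forecast of 8.0 kcal/mol for the gap by which the loss of carbon dioxide path would lie below the other, both barriers taken in electronic energy above the reactant at its lowest located minimum at ωB97M-V/def2-TZVP//B3LYP-D3(BJ)/def2-SVP in the gas phase, came out 7.8 kcal/mol too small.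

The saddle points themselves come next. For the progress of the ring bonds, by bond order is meant the Wiberg bond order in the IAO basis, at B3LYP-D3(BJ)/def2-SVP. The optimised structure on the carbon dioxide side has 1.73 Å for C9-C3 and 2.24 Å for C7-O8 at the transition state of the loss of carbon dioxide path. At this point, the two breaking bonds have made 58% of their change in bond order on average. At the transition state of the loss of carbon dioxide path, C7-O8 is further along than C9-C3. The same structure has a synchronicity of 0.59 at the transition state of the loss of carbon dioxide path, and the transition state of the loss of carbon dioxide path is central.

The ketene side presents a different geometry, with 2.52 Å for C9-C7 and 1.74 Å for O8-C3 at the transition state of the loss of a ketene path. In this structure, the two breaking bonds have made 67% of their change in bond order on average. At the transition state of the loss of a ketene path, O8-C3 is less advanced than C9-C7. The calculation assigns it a synchronicity of 0.83 at the transition state of the loss of a ketene path, and the transition state of the loss of a ketene path is late.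

With both saddle points described, the heights can be set against each other. The barrier in electronic energy above the reactant at its lowest located minimum at ωB97M-V/def2-TZVP//B3LYP-D3(BJ)/def2-SVP in the gas phase of the loss of carbon dioxide path lies 15.8 kcal/mol below that of the loss of a ketene path. The loss of carbon dioxide path is favoured over the loss of a ketene path, of the paths computed.

Three questions separate the two paths. On progress at the saddle point, the mean share of their change in bond order that the two breaking bonds have made at the transition state of the loss of carbon dioxide path, 58%, is smaller than that at the transition state of the loss of a ketene path, 67%. On synchronicity, the synchronicity at the transition state of the loss of a ketene path, 0.83, is larger than that at the transition state of the loss of carbon dioxide path, 0.59. For the fragments on the far side of each saddle point, the reaction energy in electronic energy between the separate, relaxed molecules of the two sides at ωB97M-V/def2-TZVP//B3LYP-D3(BJ)/def2-SVP in the gas phase on the loss of carbon dioxide path, -7.9 kcal/mol, is lower than that on the loss of a ketene path, 36.4 kcal/mol. With the functional that supplied the geometries, the barrier in electronic energy above the reactant at its lowest located minimum at B3LYP-D3(BJ)/def2-SVP in the gas phase on the loss of a ketene path, 53.0 kcal/mol, is higher than that on the loss of carbon dioxide path, 38.5 kcal/mol.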